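`[N-:5]=[N+:2]=[O:4].COCC[C:6]#[CH:9]`

The ring of atoms in which the bonds change has five members, O4, N2, N5, C6 and C9, and the reaction as drawn is `[N-:5]=[N+:2]=[O:4].COCC[C:6]#[CH:9]>>COCC[c:6]1[n:5][n:2][o:4][cH:9]1`.

The step drawn here, read from left to right, is a 1,3-dipolar cycloaddition of nitrous oxide to an alkyne.

What enters on the left? Nitrous oxide, `[N-:5]=[N+:2]=[O:4]`, is a chain of three atoms with N2 in the middle, O4 at one end and N5 at the other. N2 carries the formal positive charge and N5 the formal negative one. The alkyne, `COCC[C:6]#[CH:9]`, has its triple bond between C6 and C9.

What stands on the right? One molecule, `COCC[c:6]1[n:5][n:2][o:4][cH:9]1`, with a five-membered ring of one oxygen, two nitrogens and two carbons. It is drawn with no formal charges.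

Which bonds are new? O4-C9 forms and N5-C6 forms, and these two bonds close the ring.

Which bonds are gone? None of the drawn connections is lost. C9-C6, triple in the alkyne, is a ring bond on the right. O4-N2 and N2-N5, double in nitrous oxide, are ring bonds there as well.

What sits at the two carbons? C9 carries one hydrogen, and C6 carries the methoxyethyl chain.

The geometries, the harmonic frequencies and the energies all come from one level, B3LYP-D3(BJ)/def2-SVP in the gas phase; the class is one in which two molecules become one; for both reaction energies the reactant side's energy is taken off the product side's: a difference between the separate, relaxed molecules of the two sides.

The electronic reaction energy of this step, -46.2 kcal/mol, becomes -42.3 kcal/mol with zero-point energy: the correction amounts to +3.9 kcal/mol.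

Every vibration keeps some energy even at absolute zero, its zero-point energy, and the correction is the change of that energy; two molecules end as one, so free motion has turned into further vibrations, and the product side holds more zero-point energy.

Whatever the class, over 30,156 computed steps in which two molecules become one, the largest with 28 non-hydrogen atoms, the median correction is +4.5 kcal/mol, four in five from +3.4 kcal/mol to +5.6 kcal/mol; so the rule by the count of molecules reads, for a step of no known class: its electronic reaction energy plus 4.5 kcal/mol, with 1.1 kcal/mol as the margin. That margin comes from the classes counted, most of them cycloadditions, and holds less often outside them.

Taken by itself, this class has 119 counted steps with a median correction of +3.6 kcal/mol, and +3.3 kcal/mol to +3.8 kcal/mol holds four in five; the step told here stands over that range.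

To estimate the reaction energy with zero-point energy of a further step of this class, add 3.6 kcal/mol to its electronic reaction energy and allow a margin of 0.3 kcal/mol (how far that range reaches from its median: at least four in five of the counted steps stay within that margin); such a margin covers the correction alone and says nothing of how accurate either reaction energy is.

On this step the rule by the count of molecules gives -41.7 kcal/mol against -42.3 kcal/mol computed: 0.6 kcal/mol apart, inside the count's margin of 1.1 kcal/mol.

With the class's median instead, -46.2 kcal/mol plus 3.6 kcal/mol makes -42.6 kcal/mol, 0.3 kcal/mol away from the computed -42.3 kcal/mol, inside the class's margin of 0.3 kcal/mol; the nearer estimate is the class's; since the class's margin is the longer side of the class's range, a step beyond the end nearer the median can still lie inside that margin.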